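`CCC[C:4]#[N+:9][S-:6].c1coc([CH:7]=[CH2:5])n1>>CCC[C:4]1=[N:9][S:6][C@H:7](c2ncco2)[CH2:5]1`

`CCC[C:4]#[N+:9][S-:6].C1CC1[CH:7]=[CH2:5]>>CCC[C:4]1=[N:9][S:6][C@@H:7](C2CC2)[CH2:5]1`

One class holds both reactions shown: taken from left to right as drawn, either one is a 1,3-dipolar cycloaddition of a nitrile sulfide to an alkene.

One thing is swapped between these two drawings: the group on C7, an oxazol-2-yl ring in the oxazol-2-yl member and a cyclopropyl ring in the cyclopropyl member. On the left-hand side of each reaction stand two molecules. One is the same nitrile sulfide in both members: a propyl chain on C4, C4 triple-bonded to N9, and N9 bonded to S6, with a positive formal charge on N9 and a negative one on S6. The other is a terminal alkene, with C5 as its methylene end and C7 as the carbon that bears the group. On the right-hand side of each stands one neutral molecule with a five-membered ring. That ring runs C4, C5, C7, S6, N9. The new bonds are C4-C5 and S6-C7. No drawn bond is gone outright. C4-N9 is triple on the left and double on the right, and C5-C7 drops to a single bond. The formal charges on N9 and S6 are gone. The changed group sits directly on C7, one of the atoms whose bonds change: on the left an alkene carbon, on the right a ring carbon bonded to S6 and C5. The oxazol-2-yl group is attached through its carbon between ring oxygen and ring nitrogen, the cyclopropyl group through one of its three ring carbons.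

Neither kind of energy has structures of its own: structures and harmonic frequencies are those of B3LYP-D3(BJ)/def2-SVP; a difference of 1.0 kcal/mol or less is too close to call; above that, the lower reaction energy is the more negative or less positive one; one definition serves both members: right-hand side less left-hand side, taken between the separate, relaxed molecules of the two sides; the reaction energies compared come from the single level B3LYP-D3(BJ)/def2-SVP, for the gas phase; free energy is meant at 298.15 K, with each molecule as an ideal gas at 1 atm; a product that is one molecule has less free motion than the two reactants had, and only the free energy counts that loss of entropy. The oxazol-2-yl member's reaction energy in electronic energy amounts to -41.8 kcal/mol, the cyclopropyl member's to -43.8 kcal/mol: the cyclopropyl member is lower in reaction energy by 2.0 kcal/mol. For the reaction energy in free energy the calculation returns -24.1 kcal/mol for the oxazol-2-yl member and -26.7 kcal/mol for the cyclopropyl member, so that the cyclopropyl member lies 2.6 kcal/mol lower. The cyclopropyl member's reaction energy less the oxazol-2-yl member's equals the energy of an exchange on paper, in which the cyclopropyl member's reaction runs forwards and the oxazol-2-yl member's backwards. From electronic energy to free energy, +17.7 kcal/mol is the shift of the oxazol-2-yl member's reaction energy and +17.1 kcal/mol that of the cyclopropyl member's; with its sign, the difference is -2.0 kcal/mol before and -2.6 kcal/mol after the change, 0.6 kcal/mol apart. Within the class (1,131 counted pairs from 621 reactions), by size, reaction energies shift by 17.4 kcal/mol in the median and differences change by 0.7 kcal/mol; eight in ten differences change by no more than 1.4 kcal/mol; for the 879 pairs that can be ranked in electronic energy, the ranking in free energy is the same in 802, reversed in none and too close to call in 77; this pair was itself counted. If a further pair from the class is to be judged, estimate the difference in free energy by the one in electronic energy; eight times out of ten the two lie within 1.4 kcal/mol; in 802 of the 879 ranked pairs the lower member stays the same; single reaction energies are shifted at least twice as much, 17.4 kcal/mol against 0.7 kcal/mol in the median; what is measured is the change of the kind of energy, not the error of the harmonic treatment. This pair: a change of 0.6 kcal/mol in the difference, within the 1.4 kcal/mol that covers eight pairs in ten; the cyclopropyl member stays the lower member, in electronic energy and in free energy.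

How often such an estimate holds was counted on some computed cases of the class; for further cases it may hold less often.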